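`CC[C:2](CC)([CH2:8]C(F)(F)F)[S@:5](C)=[O:3]>>CC[C:2](CC)=[CH:8]C(F)(F)F.C[S:5][OH:3]`

`CC[C:2](CC)([CH2:8]C)[S@@:5](C)=[O:3]>>CC[C:2](CC)=[CH:8]C.C[S:5][OH:3]`

As drawn, from left to right, either reaction is a sulfoxide syn elimination.

Both reactions start from the same frame. C2 has no hydrogen and carries two ethyl groups, the sulfur S5 and the carbon C8. S5 carries a methyl group and the oxygen O3, a sulfoxide unit in both molecules. C8 carries H8, a second hydrogen and one further group. The bond changes are the same for the two reactions: H8-O3 forms, H8-C8 breaks, C2-S5 breaks, C8-C2 rises to a double bond, and S5-O3 drops to a single bond. Apart from the configuration at S5, which does not affect the barriers, the further group on C8 is the one change in the drawing: the trifluoromethyl member has a trifluoromethyl group there, and the methyl member has a methyl group. This group is attached directly to C8, an atom that gives up its bond to H8, and its own bonds are drawn alike on both sides of the reaction. Each reaction gives two products. The alkene of each member has C2 with its two ethyl groups at one end of the double bond and C8, with one hydrogen and the varied group, at the other. The second product is common to both members: methanesulfenic acid, in which S5 keeps its methyl group and O3 bears the former H8.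

No lower barrier is named where the two lie within 1.0 kcal/mol; the energies at both levels rest on the geometries optimised at B3LYP-D3(BJ)/def2-SVP; the two barriers have the same kind of zero: the reactant at its lowest located minimum; the kind of energy and the medium stay the same throughout: electronic energy, in the gas phase.

The barriers at B3LYP-D3(BJ)/def2-SVP are 20.5 kcal/mol for the trifluoromethyl member and 20.8 kcal/mol for the methyl member; with 0.3 kcal/mol between the two, the barriers are too close to call.

At ωB97M-V/def2-TZVP one finds a barrier of 31.2 kcal/mol for the trifluoromethyl member and of 32.5 kcal/mol for the methyl member, a gap of 1.3 kcal/mol with the trifluoromethyl member as the lower.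

From B3LYP-D3(BJ)/def2-SVP to ωB97M-V/def2-TZVP the trifluoromethyl member's barrier moves by +10.7 kcal/mol and the methyl member's by +11.7 kcal/mol; the methyl member's barrier less the trifluoromethyl member's makes a gap of +0.3 kcal/mol before the change and of +1.3 kcal/mol after, a move of 1.0 kcal/mol.

For the 71 pairs counted in this class, which 85 reactions make up, the median size of a barrier's move is 11.7 kcal/mol, that of a gap's move 0.8 kcal/mol; 1.9 kcal/mol or less is the move of eight gaps in ten; of the 41 pairs whose gap is called at B3LYP-D3(BJ)/def2-SVP, the order at ωB97M-V/def2-TZVP is the same in 34, the reverse in none and too close to call in 7; this pair is among those counted.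

For a further pair of this class, the gap at B3LYP-D3(BJ)/def2-SVP carries over to ωB97M-V/def2-TZVP as it is, within 1.9 kcal/mol in eight cases of ten; against a gap's 0.8 kcal/mol, a barrier's own median move is 11.7 kcal/mol: twice as much or more; what is counted is what the change of level does to a pair's gap, not the error of either level.

With 1.0 kcal/mol, the move of this pair's gap lies within the allowance of 1.9 kcal/mol; and an order that cannot be called at B3LYP-D3(BJ)/def2-SVP is called at ωB97M-V/def2-TZVP: the lower barrier is the trifluoromethyl member's.

How often such an estimate holds was counted on some computed cases of the class; for further cases it may hold less often.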